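Notes to self on this step. Start at the reactant end of the path, with the reactant as drawn, and keep the whole reaction in view: `C[N+:8](=[CH2:3])[CH-:4][C:6](C(=O)C(F)(F)F)=[C:9](C)[CH3:2]>>C[N:8]([CH3:3])/[CH:4]=[C:6](/C(=O)C(F)(F)F)[C:9](C)=[CH2:2]`. As drawn, from left to right, this step is a [1,6] shift of hydrogen from a methyl group, cis to the dipole on the far carbon of the vinyl group, to the methylene end of a vinyl azomethine ylide, giving an N-methyl-1-aminodiene.

Read the reactant atom by atom. N8 carries a methyl group and the formal positive charge, and it is double-bonded to C3, a methylene end. C4 carries the formal negative charge and one hydrogen, and it links N8 to C6. C6 bears a carbonyl group with a trifluoromethyl group on it, and it is double-bonded to C9. C9 holds two methyl groups. One of them is C2, and H2 is one of its hydrogens. The chain from C2 through C9, C6, C4 and N8 to C3 counts six atoms, so H2 moves between the two ends of that chain.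

Now the product side. C3 is a methyl group on N8 there and holds H2. N8 is neutral, C4 and C6 share a double bond, and C2 is a methylene group double-bonded to C9. As drawn, H2-C2 breaks and H2-C3 forms. C2-C9 rises to a double bond, C6-C4 rises to a double bond, C9-C6 drops to a single bond and N8-C3 drops to a single bond. The carbonyl group and the trifluoromethyl group keep their drawn bonds.

Conventions for the numbers from here on. Unless the sentence names something else, read every energy as electronic energy at B3LYP-D3(BJ)/def2-SVP in the gas phase and every barrier as measured from the minimum at the reactant end of the path. By bond order is meant the Wiberg bond order in the IAO basis, by charge the IAO charge.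

The atoms to watch along the path are H2, C2 and C3. 2% into the stretch of the path in which the bonds change, the electronic energy at B3LYP-D3(BJ)/def2-SVP in the gas phase stands at 0.7 kcal/mol above the minimum at the reactant end of the path; H2-C3 is 1.94 Å long (bond order 0.11), H2-C2 is 1.14 Å long (0.83).

Where does the transition state lie? The transition state is reached at 38% of the stretch of the path in which the bonds change.

How high is that saddle point? The climb comes out as a barrier of 2.2 kcal/mol at B3LYP-D3(BJ)/def2-SVP in the gas phase, in electronic energy, above the minimum at the reactant end of the path. Next to it stands a barrier of 4.8 kcal/mol at ωB97M-V/def2-TZVP//B3LYP-D3(BJ)/def2-SVP in the gas phase, in electronic energy, above the minimum at the reactant end of the path.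

How far has the pair of bonds to H2 changed at that saddle point? At the transition state the two forming and breaking bonds stand, on average, at 28% of their change in bond order; under 40% counts as early and over 60% as late, so it is early; the per cent of the stretch measures something else, the place on the way. Along the path the bonds change in one stage.

Now look again at H2-C3 and H2-C2. 51% into the stretch of the path in which the bonds change, the electronic energy at B3LYP-D3(BJ)/def2-SVP in the gas phase stands at 0.3 kcal/mol below the minimum at the reactant end of the path; H2-C3 is 1.39 Å long (bond order 0.53), H2-C2 is 1.41 Å long (0.40).

At 51% of that stretch the path is not yet at its end: the energy there lies 28.4 kcal/mol above the minimum at the product end of the path. For the whole step the calculation gives a -28.7 kcal/mol reaction energy at B3LYP-D3(BJ)/def2-SVP in the gas phase, in electronic energy, between the minima at the two ends of the path.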